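Question: how high is the barrier for the anti elimination of bromide from bromocyclopentane by hydroxide, and what does that figure depend on?

Start with the drawn structures, `[OH-:4].C1C[C@H:7]([Br:1])[CH2:6]C1>>[OH2:4].[Br-:1].C1C[CH:7]=[CH:6]C1`. The substrate `[Br:1][CH:7]1CCC[CH2:6]1` is a ring of five carbons. C7 carries the bromine Br1 and one hydrogen, and both of its neighbours are ring methylene groups. C6 is one of those neighbours, and H6 sits on it. The base `[OH-:4]` is a single oxygen with one hydrogen and a negative formal charge. In this step O4-H6 forms, H6-C6 breaks and C7-Br1 breaks, while C6-C7 rises to a double bond. The products are water, bromide and cyclopentene, and the shape of the transition state is anti.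

The forecaster reasoned that a small and very strong base should reach H6 without difficulty. It reasoned that bromide would leave readily, and that the continuum should take up its departing charge. The forecaster thought that the ring could bring H6 and Br1 close to the anti arrangement at little cost in deformation. From this it expected a fairly low barrier. For the reaction energy, the forecaster argued that turning hydroxide into water would be very favourable, and that the new pi bond and the loss of a weak bond to bromine should add to it. It expected the continuum to treat hydroxide better than bromide, which would trim the release somewhat.

An energy needs a convention: barriers are counted from the separated molecules; the geometries were optimised in that medium too; unless something else is named they are given in electronic energy, in a conductor-like polarizable continuum model of acetonitrile, at ωB97M-V/def2-TZVP//B3LYP-D3(BJ)/ma-def2-SVP (with p functions on hydrogen). In that convention the saddle point stands at a 5.8 kcal/mol barrier in electronic energy above the separated molecules at ωB97M-V/def2-TZVP//B3LYP-D3(BJ)/ma-def2-SVP (with p functions on hydrogen) in a conductor-like polarizable continuum model of acetonitrile. As to the height, the blind forecast of 12.0 kcal/mol for the barrier in electronic energy above the separated molecules at ωB97M-V/def2-TZVP//B3LYP-D3(BJ)/ma-def2-SVP (with p functions on hydrogen) in a conductor-like polarizable continuum model of acetonitrile came out 6.2 kcal/mol too high. The two sides are separated by a -42.8 kcal/mol reaction energy in electronic energy between the separate, relaxed molecules of the two sides at ωB97M-V/def2-TZVP//B3LYP-D3(BJ)/ma-def2-SVP (with p functions on hydrogen) in a conductor-like polarizable continuum model of acetonitrile. The blind forecast of -34.0 kcal/mol for the reaction energy in electronic energy between the separate, relaxed molecules of the two sides at ωB97M-V/def2-TZVP//B3LYP-D3(BJ)/ma-def2-SVP (with p functions on hydrogen) in a conductor-like polarizable continuum model of acetonitrile came out 8.8 kcal/mol too high.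

Now the same saddle point in other kinds of energy. With the vibrational ground level included, going from electronic energy to electronic energy with zero-point energy at B3LYP-D3(BJ)/ma-def2-SVP (with p functions on hydrogen) in a conductor-like polarizable continuum model of acetonitrile lowers the barrier, counted from the separated molecules, by 2.0 kcal/mol. The thermal step comes next: going from electronic energy to enthalpy at B3LYP-D3(BJ)/ma-def2-SVP (with p functions on hydrogen) in a conductor-like polarizable continuum model of acetonitrile lowers the barrier, counted from the separated molecules, by 2.1 kcal/mol, and the calculation then has a 3.7 kcal/mol barrier in enthalpy above the separated molecules at ωB97M-V/def2-TZVP//B3LYP-D3(BJ)/ma-def2-SVP (with p functions on hydrogen) in a conductor-like polarizable continuum model of acetonitrile. With the harmonic entropy included, the result is a 10.2 kcal/mol barrier in free energy (harmonic, 1 atm) above the separated molecules at ωB97M-V/def2-TZVP//B3LYP-D3(BJ)/ma-def2-SVP (with p functions on hydrogen) in a conductor-like polarizable continuum model of acetonitrile.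

The treatment of low modes after Grimme places each vibration's entropy between that of a harmonic oscillator and that of a free rotor, closer to the rotor the softer the vibration, while zero-point energy and enthalpy stay harmonic. Treated this way, the step has an 11.3 kcal/mol barrier in free energy (low modes after Grimme, 1 atm) above the separated molecules at ωB97M-V/def2-TZVP//B3LYP-D3(BJ)/ma-def2-SVP (with p functions on hydrogen) in a conductor-like polarizable continuum model of acetonitrile. What remains is the standard state, and the answer in that final form is a 9.4 kcal/mol barrier in free energy (low modes after Grimme, 1 M) above the separated molecules at ωB97M-V/def2-TZVP//B3LYP-D3(BJ)/ma-def2-SVP (with p functions on hydrogen) in a conductor-like polarizable continuum model of acetonitrile.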